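Between `CS(=O)(=O)[N:8]=[N+:1]=[N-:9]` and `C[Si](C)(C)[C:6]#[CH:4]`, the bonds to be made are N8-C4 and N9-C6, or else N8-C6 and N9-C4. Nothing drawn has to break outright. C4-C6 and N1-N9 stay in place as ring bonds in either product. Each molecule offers two atoms to the other: the end nitrogens N8 and N9 of the three-nitrogen chain, and the two carbons C4 and C6 of the triple bond. N8 and N9 are joined through N1 in the reactant and remain joined through N1 in both products. Either way a five-membered ring closes, with three nitrogens and two carbons in it.

What separates the two ways is which carbon meets which nitrogen. C6 carries the trimethylsilyl group and C4 carries a hydrogen. N8 carries the methanesulfonyl group, N1 is the central nitrogen, and N9 is the terminal one, with no group on it. The substituted carbon at terminal nitrogen path joins C6 to N9 and C4 to N8: `CS(=O)(=O)[N:8]=[N+:1]=[N-:9].C[Si](C)(C)[C:6]#[CH:4]>>C[Si](C)(C)[c:6]1[n:9][n:1][n:8](S(C)(=O)=O)[cH:4]1`. In its product the silicon group on C6 and the sulfur group on N8 stand on ring atoms with C4 between them. The substituted carbon at substituted nitrogen path joins C6 to N8 and C4 to N9: `CS(=O)(=O)[N:8]=[N+:1]=[N-:9].C[Si](C)(C)[C:6]#[CH:4]>>C[Si](C)(C)[c:6]1[n:8](S(C)(=O)=O)[n:1][n:9][cH:4]1`. In its product C6 and N8 are ring neighbours, each with its group.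

Three questions stand open, and the opening one needs a yardstick: the bond orders are of Wiberg's kind, in the IAO basis, at B3LYP-D3(BJ)/def2-SVP. How far have the new bonds come at each transition state? How high is each barrier? And what tells the two transition states apart?

Each path has two forming bonds, and each bond has its own share of change to report. In the calculation, N8-C4 has made 24% of its change in bond order at the transition state of the substituted carbon at terminal nitrogen path, and N9-C6 has made 24% of its change in bond order. Turning to the other pairing of atoms, N8-C6 has made 17% of its change in bond order at the transition state of the substituted carbon at substituted nitrogen path, and N9-C4 has made 30% of its change in bond order.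

Next comes the height of each barrier. Both paths start from the same two molecules. What follows is electronic energy at ωB97M-V/def2-TZVP on geometries from B3LYP-D3(BJ)/def2-SVP in the gas phase, with each barrier counted from the separated molecules, wherever nothing else is named. Set side by side, the barrier in electronic energy above the separated molecules at ωB97M-V/def2-TZVP//B3LYP-D3(BJ)/def2-SVP in the gas phase on the substituted carbon at substituted nitrogen path, 17.3 kcal/mol, and that on the substituted carbon at terminal nitrogen path, 17.4 kcal/mol, are about the same.

How wide is the gap between them? The barrier in electronic energy above the separated molecules at ωB97M-V/def2-TZVP//B3LYP-D3(BJ)/def2-SVP in the gas phase of the substituted carbon at terminal nitrogen path and that of the substituted carbon at substituted nitrogen path lie 0.1 kcal/mol apart, which counts as about the same. On that footing, the substituted carbon at substituted nitrogen path and the substituted carbon at terminal nitrogen path lie too close to name a winner.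

The two products differ, as drawn, in where the two groups stand on the ring. For the energy between the two sides of each reaction, the reaction energy in electronic energy between the separate, relaxed molecules of the two sides at ωB97M-V/def2-TZVP//B3LYP-D3(BJ)/def2-SVP in the gas phase on the substituted carbon at terminal nitrogen path, -60.1 kcal/mol, is higher than that on the substituted carbon at substituted nitrogen path, -62.5 kcal/mol.

What, then, tells the two transition states apart? Begin with their place along the path: the transition state is early in both paths. How much of the bond change has been made on average? The mean share of their change in bond order that the two forming bonds have made at the transition state of the substituted carbon at substituted nitrogen path, 23%, and that at the transition state of the substituted carbon at terminal nitrogen path, 24%, are about the same. Do the two new bonds of a path keep pace with each other? The synchronicity at the transition state of the substituted carbon at substituted nitrogen path, 0.74, is smaller than that at the transition state of the substituted carbon at terminal nitrogen path, 1.00, and at the transition state of the substituted carbon at terminal nitrogen path, N8-C4 and N9-C6 are about equally far along.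

Both paths also have barriers at the level that produced the geometries: the barrier in electronic energy above the separated molecules at B3LYP-D3(BJ)/def2-SVP in the gas phase on the substituted carbon at substituted nitrogen path, 8.1 kcal/mol, is lower than that on the substituted carbon at terminal nitrogen path, 11.1 kcal/mol.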